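Look at the groups around the reacting atoms in `[H]/N=[C:2](/C)[O:5][CH2:7][C:9]#C>>[O:5]=[CH2:7].[H]/N=[C:2](/C)[C:9]#C`: C2 carries a methyl group and a doubly bonded nitrogen with its hydrogen, and C9 is the inner carbon of a terminal alkyne. The class of this step gathers steps that start from one molecule, drawn from two public data sets and recomputed at one level, in each of which, as here, a carbon-carbon bond forms, a carbon-carbon bond breaks, a carbon-oxygen bond breaks and a carbon-oxygen single bond becomes a double bond. For the class it counts which bonds change and which of them share an atom, nothing else in the molecule; no member has more than 10 non-hydrogen atoms. What is the reactant, then? It is a single molecule, an imidate, and the third substituent on its imine carbon C2 is O5. Where does O5 lead? It leads to C7, a methylene carbon, which is bonded to C9 of the alkyne. You can read a chain of four atoms off the drawing, running from C2 through O5 and C7 to C9. Which bonds change along that chain? C2-O5 breaks, and C7-C9 breaks. C2-C9 forms, joining the two ends of the chain. C7-O5 rises to a double bond. What do the reacting atoms make at the saddle point? C2, O5, C7 and C9 form a ring of four atoms there. And what comes out? One product is formaldehyde, in which C7 bears its two hydrogens and the doubly bonded O5. The other is an imine, in which C2 bears the alkyne through the new bond to C9, in place of O5. B3LYP-D3(BJ)/def2-SVP for energies, geometries and harmonic frequencies alike, an ideal gas at 298.15 K and 1 atm; in this class one molecule passes through the saddle point, and barriers count from the minimum at the reactant end of the path. From electronic to Gibbs free energy a barrier adds three changes: zero-point energy, thermal enthalpy, and entropy times minus the temperature. This step's barrier is 83.8 kcal/mol in electronic energy and 79.9 kcal/mol in free energy: a correction of -3.9 kcal/mol. Four in five of 101 counted steps of the class show a correction from -4.7 kcal/mol to -1.3 kcal/mol, median -2.6 kcal/mol; this step's correction lies inside that range. With only the electronic barrier of a further step in hand: take off 2.6 kcal/mol, keep 2.1 kcal/mol as margin; at least four of five counted steps lay inside. On this step the rule predicts 81.2 kcal/mol, the calculation finds 79.9 kcal/mol, 1.3 kcal/mol away, inside the margin.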